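Which orientation of the cycloaddition between the azide `N#CCN=[N+]=[N-]` and the alkyne `C#CCc1cccc(Cl)c1` has the lower barrier, and in what do the two transition states differ?

Start with the structures as drawn. In `N#CC[N:1]=[N+:7]=[N-:2]` the cyanomethyl group sits on N1, N7 is the central nitrogen, and N2 is the terminal nitrogen, which carries no group. In `Clc1cccc(C[C:8]#[CH:9])c1` a benzyl group with a chlorine on its ring sits on C8, and C9 is the terminal carbon, which carries hydrogen. C8 and C9 are joined by a triple bond. Two bonds form, one at each end of the azide, and the drawn product ring has five atoms: N1, N7, N2, C8 and C9. Each product keeps the cyanomethyl group on N1 and the benzyl group on C8.

Two orientations are possible. On the substituted carbon at terminal nitrogen path, N1-C9 and N2-C8 form, as drawn in `N#CC[N:1]=[N+:7]=[N-:2].Clc1cccc(C[C:8]#[CH:9])c1>>N#CC[n:1]1[n:7][n:2][c:8](Cc2cccc(Cl)c2)[cH:9]1`, and the product is `N#CC[n:1]1[cH:9][c:8](Cc2cccc(Cl)c2)[n:2][n:7]1`. In that ring C9 stands between N1 and C8. On the substituted carbon at substituted nitrogen path, N1-C8 and N2-C9 form, and the product is `N#CC[n:1]1[n:7][n:2][cH:9][c:8]1Cc1cccc(Cl)c1`. In that ring the two groups stand on the neighbouring atoms N1 and C8.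

From these structures the forecaster reasoned that the substituted carbon at substituted nitrogen path would bring the two groups close to each other in the transition state. It reasoned that the rival path would keep them on opposite sides of the ring. The forecaster argued that the cyanomethyl group would lower the empty orbital of the azide and that this orbital would have its largest lobe on N2. It reasoned that the benzyl group would raise the filled orbital of the alkyne and, probably mistakenly, that this orbital would have its larger lobe on C8; such a group usually puts the larger lobe on the terminal carbon, C9. Having placed that lobe on C8, the forecaster reasoned that the best orbital match would pair N2 with C8 and N1 with C9. The forecaster thought that both arguments would point the same way. The forecaster expected that the substituted carbon at terminal nitrogen path would have the lower barrier, and it guessed the gap between the two barriers.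

The level is ωB97M-V/def2-TZVP//B3LYP-D3(BJ)/def2-SVP in the gas phase, the energies are given in electronic energy and a barrier is counted from the separated molecules, unless something else is named. As to the order of the two barriers, the blind forecast that the substituted carbon at terminal nitrogen path would have the lower barrier does not hold: the barrier in electronic energy above the separated molecules at ωB97M-V/def2-TZVP//B3LYP-D3(BJ)/def2-SVP in the gas phase on the substituted carbon at substituted nitrogen path, 16.1 kcal/mol, is lower than that on the substituted carbon at terminal nitrogen path, 19.2 kcal/mol. The blind forecast of 1.5 kcal/mol for the gap by which the substituted carbon at terminal nitrogen path would lie below the other, both barriers taken in electronic energy above the separated molecules at ωB97M-V/def2-TZVP//B3LYP-D3(BJ)/def2-SVP in the gas phase, came out 4.6 kcal/mol too large.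

The transition states come next, one at a time. Charges are IAO charges and bond orders are Wiberg bond orders in the IAO basis, at B3LYP-D3(BJ)/def2-SVP. How far have the new bonds come on each path? In the optimised structures, N1-C9 at the transition state of the substituted carbon at terminal nitrogen path, 2.21 Å, and N2-C8, 2.19 Å, are about the same. At the transition state of the substituted carbon at terminal nitrogen path, N2-C8 and N1-C9 are about equally far along. On the rival path, N2-C9 at the transition state of the substituted carbon at substituted nitrogen path, 2.11 Å, is shorter than N1-C8, 2.26 Å. The transition state is early in both paths.

Now the two paths side by side. In the calculation, the barrier in electronic energy above the separated molecules at ωB97M-V/def2-TZVP//B3LYP-D3(BJ)/def2-SVP in the gas phase of the substituted carbon at substituted nitrogen path lies 3.1 kcal/mol below that of the substituted carbon at terminal nitrogen path. The substituted carbon at substituted nitrogen path is favoured over the substituted carbon at terminal nitrogen path, of the paths computed.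

In what do the two saddle points differ? At the azide, the two paths are about the same in the charge on N1 and the charge on N2, all at the transition state. Next come the alkyne carbons. The calculation has -0.03 e on C8 at the transition state of the substituted carbon at terminal nitrogen path and -0.19 e on C9. On the rival path the alkyne carbons carry 0.02 e on C8 at the transition state of the substituted carbon at substituted nitrogen path and -0.22 e on C9.

The two paths end in different rings. For these products, the reaction energy in electronic energy between the separate, relaxed molecules of the two sides at ωB97M-V/def2-TZVP//B3LYP-D3(BJ)/def2-SVP in the gas phase on the substituted carbon at terminal nitrogen path, -74.3 kcal/mol, is higher than that on the substituted carbon at substituted nitrogen path, -77.0 kcal/mol. Finally, the barrier in electronic energy above the separated molecules at B3LYP-D3(BJ)/def2-SVP in the gas phase on the substituted carbon at substituted nitrogen path, 9.3 kcal/mol, is lower than that on the substituted carbon at terminal nitrogen path, 13.5 kcal/mol.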